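`C[C:7](=O)/[CH:3]=[CH:6]\[OH:8]`

The bonds to be made and broken lie among C7, C3, C6 and O8 in `C[C:7](=O)/[CH:3]=[CH:6]\[OH:8]>>C[C:7](=O)[OH:8].[CH:6]#[CH:3]`. This step is classed by the bonds that change in it: a carbon-oxygen bond forms, a carbon-carbon bond breaks, a carbon-oxygen bond breaks and a carbon-carbon double bond becomes a triple bond; the other members are steps that start from one molecule, taken from a public data set and computed anew, that share this pattern. The sorting looks at the changing bonds and at which of them share an atom, at nothing beyond in the molecule; the members hold up to 10 non-hydrogen atoms.

What is the reactant? It is an enol that also carries a ketone, `C[C:7](=O)/[CH:3]=[CH:6]\[OH:8]`, on a chain of four carbons. C7 is the carbonyl carbon, with a methyl group and its carbonyl oxygen. C7 is joined to C3, and C3 is double-bonded to C6. C6 bears the hydroxyl oxygen O8, and C3 and C6 each bear one hydrogen. As drawn, C7 and O8 stand cis on that double bond.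

Which bonds change at these atoms? C7-O8 forms, between the carbonyl carbon and the hydroxyl oxygen. C7-C3 breaks, and C6-O8 breaks.

What shape do the reacting atoms take? At the saddle point C7, C3, C6 and O8 form a ring of four atoms.

What is new in the products? There are two molecules. C7 now bears O8 as a hydroxyl group, in acetic acid, `CC(=O)O`. C6 and C3 are joined by a triple bond, each bearing one hydrogen, in acetylene, `C#C`.

On geometries from B3LYP-D3(BJ)/def2-SVP throughout: electronic energies in the gas phase, with barriers from the minimum at the reactant end of the path.

This step's barrier reads 95.0 kcal/mol at M06-2X/def2-TZVP and 93.5 kcal/mol at ωB97M-V/def2-TZVP, a move by -1.5 kcal/mol. The 87 steps of its class computed alike show -2.3 kcal/mol in the median for that change, eight of ten between -3.5 kcal/mol and -1.5 kcal/mol: this step lies at the upper edge of that span. Add the class's median to a barrier at M06-2X/def2-TZVP: in eight of ten or more of these steps the sum lay within 1.2 kcal/mol of the barrier at ωB97M-V/def2-TZVP; on a next step of the class allow for as much. With nothing added this step's barriers at M06-2X/def2-TZVP and at ωB97M-V/def2-TZVP lie 1.5 kcal/mol apart; the class's median added gives a sum of 92.7 kcal/mol, 0.8 kcal/mol away: within the allowance. This step belongs to the 87 steps counted.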